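The forecaster pictured a cyclic double hydrogen transfer, one concerted six-membered step that would carry two hydrogens across the alkene. Look at what you are given: Partner A is `OC[NH:8][OH:7]`, which bears H7, H8, O7 and N8, and partner B is `[CH2:5]=[CH:2]C`, which bears C2 and C5. What can you read off the drawing? H8 moves from N8 to C2, and H7 moves from O7 to C5. C2-H8 and C5-H7 form, N8-H8 and O7-H7 break, N8-O7 rises to a double bond and C2-C5 drops to a single bond.

Which hydrogen should have the easier journey? The forecaster reasoned that the methyl group on C2 makes the transfer from nitrogen the easier one. N8-H8 should then stretch well beyond its normal length, and O7-H7 should stretch a little less. And how hard should the whole step be? The forecaster reasoned that this partner would be less eager than a diimide, with a strong oxygen-hydrogen bond to give up and a weaker pull from the new nitrogen-oxygen double bond. The barrier should then be considerably higher than in the diimide case. The forecaster expected the saddle point to sit roughly midway between the two ends, with both hydrogens near the midpoint of their journeys.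

Now you can turn to the calculation. How high is the climb? Start with the convention: unless something else is named, an energy here is an electronic energy at ωB97M-V/def2-TZVP on geometries from B3LYP-D3(BJ)/def2-SVP in the gas phase, and a barrier is counted from the complex of the two partners. The barrier in electronic energy above the complex of the two partners in the gas phase, always with the saddle point and the minima on both sides as optimised at B3LYP-D3(BJ)/def2-SVP, comes to 29.5 kcal/mol at B3LYP-D3(BJ)/def2-SVP, 42.0 kcal/mol at M06-2X/def2-TZVP and 41.0 kcal/mol at ωB97M-V/def2-TZVP. The blind forecast of 38.0 kcal/mol for the barrier in electronic energy above the complex of the two partners at ωB97M-V/def2-TZVP//B3LYP-D3(BJ)/def2-SVP in the gas phase lies 3.0 kcal/mol under the calculated value. Between the two ends, the step comes with a 2.3 kcal/mol reaction energy in electronic energy between the minima at the two ends of the path at ωB97M-V/def2-TZVP//B3LYP-D3(BJ)/def2-SVP in the gas phase.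

What does it cost to bend each partner into shape? The electronic distortion energy of partner B at B3LYP-D3(BJ)/def2-SVP in the gas phase, 19.0 kcal/mol, is smaller than that of partner A, 66.9 kcal/mol. The same geometry carries an electronic interaction energy of -57.8 kcal/mol between the two distorted partners at the transition state at B3LYP-D3(BJ)/def2-SVP in the gas phase.

Now look at the saddle point itself, which has a single imaginary frequency of 845i cm-1. Take the bond at nitrogen. The path starts from N8-H8 at 1.03 Å at the reactant end of the path and reaches N8-H8 at 1.14 Å at the transition state. The forecast of 1.35 Å for N8-H8 is 0.21 Å longer than the calculated value. Then take the bond at oxygen. The path starts from O7-H7 at 0.98 Å at the reactant end of the path and reaches O7-H7 at 1.45 Å at the transition state. The forecast of 1.25 Å for O7-H7 is 0.20 Å shorter than the calculated value. On the carbon side, C2-H8 at the transition state, 1.54 Å, is longer than C5-H7, 1.22 Å.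

One note on terms from here on: the charges are IAO charges and the bond orders are of Wiberg's kind, in the IAO basis, at B3LYP-D3(BJ)/def2-SVP. How far has each bond come? At the two departing hydrogens, the bond order of O7-H7 at the transition state, 0.27, is smaller than that of N8-H8, 0.65. N8-H8 has made 28% of its change in bond order at the transition state, and O7-H7 has made 68% of its change in bond order. At the two arriving hydrogens, the bond order of C5-H7 at the transition state, 0.64, is larger than that of C2-H8, 0.25. C2-H8 has made 26% of its change in bond order at the transition state, and C5-H7 has made 66% of its change in bond order. The forecaster expected both hydrogens near the midpoint of their journeys, but H8 is short of it and H7 is past it. As for the sequence, along the path O7-H7 changes before N8-H8. The heavy atoms show an N8-O7 bond order of 1.30 at the transition state and a C2-C5 bond order of 1.26. Does charge pass between the partners? Yes: partner A has given up 0.05 e of charge at the transition state, and partner B has taken up 0.05 e of charge at the transition state.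

Where, then, does the saddle point sit between the two ends? The four forming and breaking bonds have made 47% of their change in bond order on average at the transition state. The blind forecast that the transition state would be central holds: the saddle point is central.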